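Notes to self on one step, drawn here with its labels: `O=[C:2]1[C@@H:5]2[C@@H](c3cccs3)C[C@@H:3]([CH:9]=[CH:4]2)[O:6]1>>O=[C:2]=[O:6].c1csc([C@H]2C[CH:3]=[CH:9][CH:4]=[CH:5]2)c1`.

The forecaster thought of the lactone as a bridge that would leave the six-membered carbocycle as a linear triatomic once C3-O6 and C5-C2 went. It reasoned that the remaining ring would become a conjugated diene.

As drawn, from left to right, this step is a retro-Diels-Alder loss of carbon dioxide from the bicyclic adduct of a 2-pyrone and an alkene.

Reading the drawing: C2 carries the carbonyl oxygen and is bonded to both C5 and O6, and O6 is bonded to C3. Inside the carbocycle, C3 and C5 are linked by two routes: one through C9 and C4, the other through the methylene carbon and the carbon bearing the thienyl group. That thienyl-bearing carbon is next to C5. C5-C2 breaks and C3-O6 breaks. O6-C2 rises to a double bond, C5-C4 rises to a double bond, C9-C3 rises to a double bond, and C4-C9 drops to a single bond.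

The forecaster expected the two breaking bonds to differ in character. It reasoned that C3-O6 would be helped by allylic delocalization developing on C3 and by the O6 lone pairs starting to form the second carbonyl. The forecaster argued that C5-C2 would be stiffer. From these two pictures it guessed a transition-state length for each bond. The forecaster expected the thienyl group to leave the barrier much as in a plain bicyclic lactone, since its carbon would not itself be reacting. It reasoned that the barrier would be set by the cost of stretching two bonds at once with the new pi systems still unfinished. It expected delocalization in the six-electron cyclic array to offset part of that cost. From all this it guessed a figure for the barrier. It pictured a geometry roughly midway between the two ends, so it concluded that the transition state would be central.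

Now the calculation, geometry before energy. The saddle point on this path has a single imaginary frequency of 496i cm-1. Take the carbon-carbon bond to begin with. The path opens with C5-C2 measuring 1.53 Å at the reactant end of the path and arrives at C5-C2 measuring 1.77 Å at the transition state. The forecast of 2.25 Å for C5-C2 is 0.48 Å longer than the calculated value. The carbon-oxygen bond comes next. Its starting point is C3-O6 measuring 1.45 Å at the reactant end of the path, and the saddle point has C3-O6 measuring 2.21 Å at the transition state. For this second distance, the forecast of 2.05 Å for C3-O6 is 0.16 Å shorter than the calculated value.

Next question: how much of each bond has gone? By bond order is meant the Wiberg bond order in the IAO basis, by charge the IAO charge, at B3LYP-D3(BJ)/def2-SVP. The bond order of C5-C2 at the transition state, 0.60, is larger than that of C3-O6, 0.25. The three bonds headed for double bonds carry a bond order of 1.51 for O6-C2 at the transition state, a bond order of 1.26 for C5-C4 and a bond order of 1.44 for C9-C3. The ring bond headed for a single bond carries a bond order of 1.44 for C4-C9.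

How far have the two breaking bonds travelled? C5-C2 has covered 36% of the way to its product bond order, and C3-O6 has covered 72% of the way to its product bond order. The two breaking bonds have made 54% of their change in bond order on average. On the look of the saddle point, the blind forecast that the transition state would be central holds: this is a central transition state. As for the sequence, along the path C5-C2 lags behind C3-O6, and along the path the bonds change in one stage. Inside the one vibration at the saddle point, C5-C2 makes up 59% of the stretching of the two breaking bonds in the imaginary mode, and C3-O6 makes up 41% of the stretching of the two breaking bonds in the imaginary mode.

Charges now, each atom beside its own starting value. For the oxygen that stays in the departing fragment, the path starts with -0.34 e on O6 at the reactant end of the path and comes to -0.45 e on O6 at the transition state. At the carbon it parts from, the values are 0.08 e on C3 at the reactant end of the path and 0.06 e on C3 at the transition state. The carbonyl carbon has 0.51 e on C2 at the reactant end of the path and 0.52 e on C2 at the transition state. The ring carbon on the other breaking bond has -0.17 e on C5 at the reactant end of the path and -0.17 e on C5 at the transition state.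

Energies close these notes. The setting, unless another is named: electronic energy, B3LYP-D3(BJ)/def2-TZVP//B3LYP-D3(BJ)/def2-SVP, the gas phase, with a barrier measured from the reactant at its lowest located minimum. Overall the step comes with a -8.8 kcal/mol reaction energy in electronic energy between the separate, relaxed molecules of the two sides at B3LYP-D3(BJ)/def2-TZVP//B3LYP-D3(BJ)/def2-SVP in the gas phase. The climb to the saddle point appears as a barrier that comes to 29.1 kcal/mol in electronic energy above the reactant at its lowest located minimum at B3LYP-D3(BJ)/def2-TZVP//B3LYP-D3(BJ)/def2-SVP in the gas phase. The blind forecast of 31.0 kcal/mol for the barrier in electronic energy above the reactant at its lowest located minimum at B3LYP-D3(BJ)/def2-TZVP//B3LYP-D3(BJ)/def2-SVP in the gas phase lies 1.9 kcal/mol over the calculated value and counts as a hit. This step's barrier is better taken from ωB97M-V/def2-TZVP, which on the same geometries gives 38.6 kcal/mol. For steps of this kind ωB97M-V/def2-TZVP puts the reaction energy about 8 kcal/mol higher than B3LYP-D3(BJ)/def2-TZVP does, which would make it about -1 kcal/mol for this step.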